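I begin with the drawing: `C/[N+:1]([CH2-:5])=[CH:7]/C.C[C:3](C)=[CH:4][N+](=O)[O-]>>C[N:1]1[CH2:5][C:3](C)(C)[C@@H:4]([N+](=O)[O-])[C@@H:7]1C`. N1 carries a positive charge and a methyl group. C5 is a methylene end with a negative charge. C7 carries one methyl group. On the alkene, C3 carries two methyl groups, and C4 carries the nitro group and one hydrogen. Now the other member: `C[C:3](C)=[CH:4]C(F)(F)F`. Here C4 carries a trifluoromethyl group. Everything else stays as drawn. That is the one change, and it sits directly on an atom that gains a bond. Two bonds form: C7-C4 and C5-C3. C4-C3 drops to a single bond. C7-N1 drops to a single bond. A ring of five atoms closes.

What would the group do? The forecaster reasoned that the nitro group conjugates with the alkene and pulls its empty orbital far down. It expected that pull to put electrophilic character on C3. The forecaster judged that the trifluoromethyl group would withdraw by induction alone and leave a sluggish alkene. The forecaster expected the nitro member to have the lower barrier, and it expected a clear gap between the two.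

Energies are given in electronic energy at ωB97M-V/def2-TZVP//B3LYP-D3(BJ)/def2-SVP in the gas phase and a barrier is counted from the separated molecules, unless something else is named. The blind forecast that the nitro member would have the lower barrier holds: the barrier in electronic energy above the separated molecules at ωB97M-V/def2-TZVP//B3LYP-D3(BJ)/def2-SVP in the gas phase for the nitro member, -4.6 kcal/mol, is lower than that for the trifluoromethyl member, -0.2 kcal/mol. On the size of the gap: the blind forecast of 7.0 kcal/mol for the gap by which the nitro member would lie below the other, both barriers taken in electronic energy above the separated molecules at ωB97M-V/def2-TZVP//B3LYP-D3(BJ)/def2-SVP in the gas phase, came out 2.6 kcal/mol too large.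

Now the difference from one member to the other: in the calculation, the barrier in electronic energy above the separated molecules at ωB97M-V/def2-TZVP//B3LYP-D3(BJ)/def2-SVP in the gas phase of the nitro member lies 4.4 kcal/mol below that of the trifluoromethyl member.

Next I open the two transition states. Bond orders are Wiberg bond orders in the IAO basis, at B3LYP-D3(BJ)/def2-SVP. The transition state is early in both members.

The change sits on C4. I ask about C7-C4 now. In the optimised structures, the share of its change in bond order that C7-C4 has made at the transition state of the trifluoromethyl member, 19%, is larger than that at the transition state of the nitro member, 9%. Then C5-C3, the bond at the carbon with the two methyl groups. For this bond, the share of its change in bond order that C5-C3 has made at the transition state of the trifluoromethyl member, 25%, and that at the transition state of the nitro member, 23%, are about the same. For the two forming bonds as a pair, the mean share of their change in bond order that the two forming bonds have made at the transition state of the nitro member, 16%, is smaller than that at the transition state of the trifluoromethyl member, 22%.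

How evenly do the bonds change? Here the synchronicity at the transition state of the trifluoromethyl member, 0.88, is larger than that at the transition state of the nitro member, 0.57.

I look at the ends of the step, and the reaction energy in electronic energy between the separate, relaxed molecules of the two sides at ωB97M-V/def2-TZVP//B3LYP-D3(BJ)/def2-SVP in the gas phase for the trifluoromethyl member, -72.3 kcal/mol, and that for the nitro member, -73.0 kcal/mol, are about the same.

Both barriers also exist at the geometry's own level, where the barrier in electronic energy above the separated molecules at B3LYP-D3(BJ)/def2-SVP in the gas phase for the trifluoromethyl member, -4.9 kcal/mol, is higher than that for the nitro member, -9.5 kcal/mol.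

Does the barrier go along with the share of its change in bond order that C7-C4 has made?

In this pair the lower barrier in electronic energy above the separated molecules at ωB97M-V/def2-TZVP//B3LYP-D3(BJ)/def2-SVP in the gas phase goes with the smaller share of its change in bond order that C7-C4 has made at the transition state.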